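Take nothing on trust; begin with what is drawn. At the reactant end of the path, every bond of the two molecules stands as written, `CC(=O)C(=[S+][O-])C(C)=O` beside `C=CSC`, and the step as drawn runs `CC(=O)[C:4](C(C)=O)=[S+:9][O-:1].CS[CH:3]=[CH2:7]>>CS[C@H:3]1[C:4](C(C)=O)(C(C)=O)[S:9][O:1][CH2:7]1`. As drawn, from left to right, this step is a 1,3-dipolar cycloaddition of a sulfine (a thiocarbonyl oxide) to an alkene.

Check the atoms one at a time. In the sulfine, C4 carries two acetyl groups and a double bond to S9; S9 bears a positive formal charge, and O1, bonded to it, a negative one. In the alkene, C3 carries the methylthio group and a double bond to the methylene end, C7.

Now compare the two sides of the arrow and count what is new. C4-C3 forms and O1-C7 forms: two bonds, and the drawing shows no third. On the product side, C3, C4, S9, O1 and C7 make up a five-membered ring, C3 keeps the methylthio group and C4 keeps both acetyl groups. C3-C7 drops to a single bond, and so does C4-S9. The formal charges on S9 and O1 are gone from the drawing.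

Any claim about these bonds needs its terms stated, and a sceptic asks for them plainly. The level is B3LYP-D3(BJ)/def2-SVP in the gas phase, the energies are given in electronic energy and a barrier is counted from the complex of the two partners, unless something else is named. Likewise, by bond order is meant the Wiberg bond order in the IAO basis, by charge the IAO charge.

How far apart are O1 and C7, and C4 and C3, at a point on the climb? At 26% of the stretch of the path in which the bonds change, the electronic energy at B3LYP-D3(BJ)/def2-SVP in the gas phase is 21.4 kcal/mol above the complex of the two partners, with C4-C3 at 2.78 Å (bond order 0.12), O1-C7 at 2.05 Å (0.32).

Where, then, is the transition state? The transition state comes at 34% of the stretch of the path in which the bonds change. And how high is it? For this saddle point the calculation gives a 22.4 kcal/mol barrier in electronic energy above the complex of the two partners at B3LYP-D3(BJ)/def2-SVP in the gas phase. Beside it stands a 33.6 kcal/mol barrier in electronic energy above the complex of the two partners at ωB97M-V/def2-TZVP//B3LYP-D3(BJ)/def2-SVP in the gas phase.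

Which of the two new bonds has come further at that saddle point? O1-C7 is further along than C4-C3 at the transition state. Is the transition state early or late? Judged by how far the bond changes have come at the transition state, 33% on average (under 40% early, over 60% late), the transition state is early; the per cent of the stretch says where it lies on the way, which is another measure.

Past the transition state, look again at O1-C7 and C4-C3: where do they stand now? At 49% of the stretch of the path in which the bonds change, the electronic energy at B3LYP-D3(BJ)/def2-SVP in the gas phase is 17.0 kcal/mol above the complex of the two partners, with C4-C3 at 2.59 Å (bond order 0.30), O1-C7 at 1.64 Å (0.77).

At 49% of that stretch the path is not yet at its end: the energy there lies 38.7 kcal/mol above the minimum at the product end of the path. Computed for the step is a -21.7 kcal/mol reaction energy in electronic energy between the minima at the two ends of the path at B3LYP-D3(BJ)/def2-SVP in the gas phase.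

Do C4-C3 and O1-C7 change together, or one after the other? Along the path O1-C7 changes before C4-C3. How far along does each of the two reach its midpoint? O1-C7 has made half of its change by 35% of the stretch of the path in which the bonds change, and C4-C3 has made half of its change by 69% of that stretch.

The path has a single stage. The path computed for this step runs through the exo saddle point.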